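The question is which bonds change between the labelled atoms in the step `C1CC1[N+:3](=[CH2:7])[O-:4].N#CC[CH:8]=[CH2:1]>>N#CC[C@H:8]1[CH2:7][N:3](C2CC2)[O:4][CH2:1]1`, and what margin belongs on the computed barrier of a further step of its class. On the nitrone, N3 carries a cyclopropyl group and the formal positive charge, O4 carries the formal negative charge, and C7 is a methylene end double-bonded to N3. On the alkene, C8 carries one hydrogen and the cyanomethyl group, and C1 is a methylene end.

As drawn, from left to right, this step is a 1,3-dipolar cycloaddition of a nitrone to an alkene.

Two bonds form: C7-C8 joins the methylene end of the nitrone to the substituted alkene carbon, and O4-C1 joins the oxygen to the methylene end of the alkene. C7-N3 drops to a single bond, and C8-C1 drops to a single bond. The product contains a five-membered ring of N3, O4, C1, C8 and C7, in which N3 and O4 carry no formal charge. As drawn, C8 is a stereocentre there, bearing hydrogen, the cyanomethyl group, C7 and C1. At the saddle point the reacting atoms form a ring of five atoms, and the transition state is exo, with cyanomethyl as the reference group.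

As its zero a barrier has the separated molecules; no structure was relaxed in a solvent model: each such model acts on the gas-phase geometries as they are; all barriers rest on electronic energies from B3LYP-D3(BJ)/def2-SVP. For this step the calculation gives a barrier of 8.7 kcal/mol in the gas phase and of 11.6 kcal/mol in a conductor-like polarizable continuum model of acetonitrile; the shift with the change of medium is +2.9 kcal/mol. Taking the 489 counted steps of the class together, the same change of medium shifts the barrier by +3.0 kcal/mol in the median, and by +1.6 kcal/mol to +4.4 kcal/mol in eight of ten; this step is one of the counted; it lies within that span. For a further step that belongs to this class, the barrier in the conductor-like model of acetonitrile is estimated as the one in the gas phase plus 3.0 kcal/mol; that estimate has a margin of 1.4 kcal/mol, the span's greatest distance from the median; the margin is on the shift alone, not on how true the continuum model is. On the present step 8.7 kcal/mol plus 3.0 kcal/mol comes out at 11.7 kcal/mol; in the conductor-like model of acetonitrile the calculation finds 11.6 kcal/mol; the gap, 0.1 kcal/mol, lies inside the margin; without the 3.0 kcal/mol of the rule the gap is 2.9 kcal/mol.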